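`CC(C)C[C:9]1([C:3](=O)[N:2]=[N+:6]=[N-:5])CC1>>CC(C)C[C:9]1([N:2]=[C:3]=O)CC1.[N:6]#[N:5]`

`COC[C:9]1([C:3](=O)[N:2]=[N+:6]=[N-:5])CC1>>COC[C:9]1([N:2]=[C:3]=O)CC1.[N:6]#[N:5]`

As drawn, from left to right, either reaction is a Curtius rearrangement.

Both the isobutyl member and the methoxymethyl member start from a cyclopropane ring, three carbons closed on themselves. One ring carbon, C9, carries an acyl azide: C9 is bonded to the carbonyl carbon C3, C3 to N2, and N2 to the azide chain that runs on through N6 to N5. The bond changes are the same in both members. The C9-C3 bond breaks, the C9-N2 bond forms and the N2-N6 bond breaks. C3-N2 rises to a double bond, and N6-N5 becomes a triple bond. The other two ring carbons stay as they are. The one group that differs stands directly on C9, an atom that loses one bond and gains another: an isobutyl group in the isobutyl member, a methoxymethyl group in the methoxymethyl member. Each is joined to C9 through a methylene carbon. Past that carbon, the isobutyl group branches into two methyl groups, and the methoxymethyl group has an ether oxygen carrying a methyl group. Each reaction gives two products: the cyclopropane with an isocyanate on C9, bonded through N2, with the varied group still on C9; and a nitrogen molecule made of N6 and N5.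

Both members' barriers are counted from the reactant at its lowest located minimum; two barriers that lie 1.0 kcal/mol or less apart count as too close to call; the barriers are given in electronic energy, in the gas phase; both levels use one set of geometries, optimised at B3LYP-D3(BJ)/def2-SVP.

The isobutyl member comes to a barrier of 38.5 kcal/mol at B3LYP-D3(BJ)/def2-SVP, the methoxymethyl member to one of 41.2 kcal/mol; the isobutyl member's is the lower by 2.7 kcal/mol.

For the isobutyl member the barrier at ωB97M-V/def2-TZVP is 30.6 kcal/mol, for the methoxymethyl member it is 32.3 kcal/mol: the two lie 1.7 kcal/mol apart, and the isobutyl member has the lower barrier.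

From B3LYP-D3(BJ)/def2-SVP to ωB97M-V/def2-TZVP the isobutyl member's barrier moves by -7.9 kcal/mol and the methoxymethyl member's by -8.9 kcal/mol; taken as the methoxymethyl member's barrier less the isobutyl member's, the gap is +2.7 kcal/mol at B3LYP-D3(BJ)/def2-SVP and +1.7 kcal/mol at ωB97M-V/def2-TZVP, a move of 1.0 kcal/mol.

Across 238 counted pairs of 183 reactions in this class, by size, the median move is 8.3 kcal/mol for a barrier and 0.2 kcal/mol for a gap, and eight gaps of ten move by 0.9 kcal/mol or less; of the 100 pairs whose gap is called at B3LYP-D3(BJ)/def2-SVP, the order at ωB97M-V/def2-TZVP is the same in 73, the reverse in none and too close to call in 27; this pair is one of those counted.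

With a further pair of the class in view, the gap at B3LYP-D3(BJ)/def2-SVP stands for the gap at ωB97M-V/def2-TZVP, give or take 0.9 kcal/mol in eight cases of ten; a single barrier is another matter: its median move, 8.3 kcal/mol, is at least twice the gap's, 0.2 kcal/mol; none of these numbers says how accurate either level is.

Worked on this pair: a move of 1.0 kcal/mol, beyond the allowance of 0.9 kcal/mol; the order of the two holds, with the isobutyl member the lower at B3LYP-D3(BJ)/def2-SVP as at ωB97M-V/def2-TZVP.

How often such an estimate holds was counted on some computed cases of the class; for further cases it may hold less often.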